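`O=C1CC[N+:8](=[CH2:5])[N-:6]1.C[CH:9]=[CH2:3]>>C[C@@H:9]1[N:6]2C(=O)CC[N:8]2[CH2:5][CH2:3]1`

`O=C1CC[N+:8](=[CH2:5])[N-:6]1.C[Se][CH:9]=[CH2:3]>>C[Se][C@H:9]1[N:6]2C(=O)CC[N:8]2[CH2:5][CH2:3]1`

The two reactions drawn here belong to one class: read from left to right, each is a 1,3-dipolar cycloaddition of an azomethine imine to an alkene.

The one change between the two drawings is the group on C9: the methyl member carries a methyl group there, and the methylseleno member carries a selenium atom bonded to C9 and capped by a methyl group. That group sits directly on a reacting atom. The azomethine imine is the same molecule in both members: a five-membered ring of three carbons and two nitrogens, with a carbonyl group on the carbon bonded to N6. N6 carries the negative charge. N8 carries the positive charge and is joined by a double bond to a methylene end, C5. In the alkene partner, C9 is joined by a double bond to the unsubstituted end, C3. The bond changes are the same in both members: C5-C3 forms and N6-C9 forms, while C5-N8 drops to a single bond and C3-C9 drops to a single bond. Each product is a neutral bicycle of two five-membered rings that share N6 and N8. The methyl or methylseleno group stands on C9, a ring carbon bonded to N6.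

The numbers compared are electronic energies in the gas phase; both members' barriers are counted from the separated molecules; the energies at both levels rest on the geometries optimised at B3LYP-D3(BJ)/def2-SVP; two barriers that lie 1.0 kcal/mol or less apart count as too close to call. Each member's transition state is the endo one; the exo paths are not compared here. The methyl member comes to a barrier of 4.7 kcal/mol at B3LYP-D3(BJ)/def2-SVP, the methylseleno member to one of 2.3 kcal/mol: the two lie 2.4 kcal/mol apart, and the methylseleno member has the lower barrier. The barriers at ωB97M-V/def2-TZVP are 10.1 kcal/mol for the methyl member and 8.9 kcal/mol for the methylseleno member: the methylseleno member has the lower barrier, by 1.2 kcal/mol. Set against B3LYP-D3(BJ)/def2-SVP, ωB97M-V/def2-TZVP moves the methyl member's barrier by +5.4 kcal/mol and the methylseleno member's by +6.6 kcal/mol; taken as the methylseleno member's barrier less the methyl member's, the gap is -2.4 kcal/mol at B3LYP-D3(BJ)/def2-SVP and -1.2 kcal/mol at ωB97M-V/def2-TZVP, a move of 1.2 kcal/mol. Over 105 counted pairs, made of 134 reactions of this class, a barrier's move has a median size of 5.4 kcal/mol, a gap's move one of 0.4 kcal/mol, and eight of ten gaps move by no more than 0.9 kcal/mol; the order that is called at B3LYP-D3(BJ)/def2-SVP, in 79 pairs, stands at ωB97M-V/def2-TZVP in 70, is turned round in 1 and is too close to call in 8; this pair is one of those counted. Where a further pair of the class comes in, the gap at ωB97M-V/def2-TZVP is estimated as the gap at B3LYP-D3(BJ)/def2-SVP, plus or minus 0.9 kcal/mol in eight cases of ten; against a gap's 0.4 kcal/mol, a barrier's own median move is 5.4 kcal/mol: twice as much or more; the 0.9 kcal/mol comes from the spread of the gaps' moves and says nothing of the error of either level. The gap of this pair moves by 1.2 kcal/mol, which lies beyond the 0.9 kcal/mol that covers eight cases of ten; the methylseleno member has the lower barrier at B3LYP-D3(BJ)/def2-SVP and at ωB97M-V/def2-TZVP alike: the order holds.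

How often such an estimate holds was counted on some computed cases of the class; for further cases it may hold less often.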